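The question is which bonds change in `NC[C:9](=O)[CH2:5][CH3:7]>>NC[CH:9]=O.[CH2:7]=[CH2:5]` and what barrier this step has. As drawn, C9 is the carbonyl carbon of a ketone, and its two carbon neighbours are an aminomethyl group and C5, the methylene of an ethyl chain. C7 is the methyl end of that chain, and H7 is one of its three hydrogens. A carbon-hydrogen bond forms, a carbon-carbon bond breaks, a carbon-hydrogen bond breaks and a carbon-carbon single bond becomes a double bond: this step and the other members of its class, steps that start from one molecule, taken from two public data sets and computed anew, share this pattern of bonds. In the steps of one class the same bonds change and the same ones share an atom; the members have at most 10 non-hydrogen atoms. The reactant `[CH3:7][CH2:5][C:9](=O)CN` is a single amino ketone molecule, and it comes apart into two molecules. C7-H7 breaks, and H7 forms the new bond C9-H7 at the carbonyl carbon. C5-C9 breaks, which takes the ethyl chain off C9. C5-C7 rises to a double bond. At the saddle point, the reacting atoms C5, C7, C9 and H7 form a ring of four atoms. The new molecules are the aldehyde `NC[CH:9]=O`, whose C9 now bears the former H7 beside the oxygen and the aminomethyl group, and ethene, `[CH2:7]=[CH2:5]`, whose C5 and C7 are two methylene ends joined by the new double bond. Both barriers are electronic energies in the gas phase, counted from the minimum at the reactant end of the path, on geometries from B3LYP-D3(BJ)/def2-SVP. +2.8 kcal/mol: by so much this step's barrier moves from B3LYP-D3(BJ)/def2-SVP, 79.4 kcal/mol, to ωB97M-V/def2-TZVP, 82.2 kcal/mol. Over 309 steps of the class, computed alike, that change has a median of +2.7 kcal/mol; its middle eight tenths run from +0.1 kcal/mol to +5.4 kcal/mol: this step lies inside that span. To estimate the barrier at ωB97M-V/def2-TZVP of a next step computed alike, take its barrier at B3LYP-D3(BJ)/def2-SVP, add the median of the class and keep 2.7 kcal/mol as allowance; eight of ten or more of the counted steps lay inside. Taken as it is, this step's barrier at B3LYP-D3(BJ)/def2-SVP misses the one at ωB97M-V/def2-TZVP by 2.8 kcal/mol; the sum with the median, 82.1 kcal/mol, is 0.1 kcal/mol off, within the allowance. This step is itself among the 309 steps counted.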